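I have one step in front of me: `Clc1ccccc1[N:2]=[N+:8]=[N-:4].C/[CH:3]=[CH:9]/C=O>>C[C@H:3]1[N:4]=[N:8][N:2](c2ccccc2Cl)[C@@H:9]1C=O`. The forecaster thought of a single event: both new bonds should form in it and close the ring. The step drawn here, read from left to right, is a 1,3-dipolar cycloaddition of an azide to an alkene. Partner A is `[N-:4]=[N+:8]=[N:2]c1ccccc1Cl`, which bears N2, N4 and N8, and partner B is `C/[CH:3]=[CH:9]/C=O`, which bears C3 and C9.

I read the drawing before anything else. Partner A has a chain of three nitrogens, N2, N8 and N4, and N2 is bound to the aryl ring with its chlorine. Partner B has the double bond C9-C3. C3 carries the methyl group. C9 carries the aldehyde. Two bonds form, N2-C9 and N4-C3. C9-C3 drops to a single bond, and N2-N8 drops to a single bond too. The product has a five-membered ring of N2, N8, N4, C3 and C9.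

Now I follow the forecaster's line, one step at a time. It reasoned that the aldehyde would pull electron density through conjugation. It expected C3 to be the electrophilic end of the alkene, while C9 would carry the negative polarization. It reasoned, mistakenly, that N4 would carry the most negative charge and that N2 would be the more electrophilic nitrogen: in an azide the substituted nitrogen, here N2, is the nucleophilic end, and the terminal N4, despite its formal charge, is the electrophilic one. The forecaster concluded that N4 should pair with C3 and run ahead of N2-C9. It guessed a length for each bond, with N4-C3 clearly shorter than N2-C9.

Next, the height. The forecaster reasoned that azide additions to simple alkenes would be slow. It assumed that uniting two partners would carry an entropic price even from the complex. It expected conjugation with the aldehyde to help, and it expected the methyl group to hurt slightly. It guessed a free-energy barrier from these points.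

Last, the place on the path. The forecaster reasoned that the forming bonds would still be long at the saddle point and that the pi systems would be only partly disrupted. It concluded that the transition state would sit midway along the path.

Now I turn to the calculation. The setting, unless another is named: free energy (harmonic, 1 M), ωB97M-V/def2-TZVP//B3LYP-D3(BJ)/def2-SVP, the gas phase, with a barrier measured from the complex of the two partners. I look for the saddle point and I find it, with a single imaginary frequency of 386i cm-1. I take the electronic number now: the path has a barrier of 12.4 kcal/mol at B3LYP-D3(BJ)/def2-SVP in the gas phase, in electronic energy, above the separated molecules. The free energy gives a barrier of 26.9 kcal/mol at ωB97M-V/def2-TZVP//B3LYP-D3(BJ)/def2-SVP in the gas phase, in free energy (harmonic, 1 M), above the complex of the two partners. The blind forecast of 28.0 kcal/mol for the barrier in free energy (harmonic, 1 M) above the complex of the two partners at ωB97M-V/def2-TZVP//B3LYP-D3(BJ)/def2-SVP in the gas phase was 1.1 kcal/mol too high, which counts as a hit. Across the whole step the calculation has a reaction energy of -14.8 kcal/mol at ωB97M-V/def2-TZVP//B3LYP-D3(BJ)/def2-SVP in the gas phase, in free energy (harmonic, 1 M), between the minima at the two ends of the path.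

What does each partner pay to reach the saddle point? The electronic distortion energy of partner A at B3LYP-D3(BJ)/def2-SVP in the gas phase, 24.1 kcal/mol, is larger than that of partner B, 9.2 kcal/mol. Between the two stands an electronic interaction energy of -21.0 kcal/mol between the two distorted partners at the transition state at B3LYP-D3(BJ)/def2-SVP in the gas phase. Now the frontier orbitals. The gap from the HOMO of partner A to the LUMO of partner B at B3LYP-D3(BJ)/def2-SVP, 4.8 eV, is smaller than the gap from the HOMO of partner B to the LUMO of partner A at B3LYP-D3(BJ)/def2-SVP, 5.7 eV.

I move to the geometry. The reacting atoms form a ring of five atoms. The transition state is s-trans: the oxygen of the carbonyl group on C9 lies on the side of its bond to C9 away from the double bond C9-C3. The optimised structure has N2-C9 at 2.15 Å at the transition state. The forecast of 2.40 Å for N2-C9 was 0.25 Å too long. Next comes N4-C3 at 2.00 Å. The forecast of 2.15 Å for N4-C3 was 0.15 Å too long, which counts as a hit. At the closed ring I find N2-C9 at 1.46 Å at the product end of the path and N4-C3 at 1.49 Å.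

How far have the bonds come? Bond orders are Wiberg bond orders in the IAO basis, at B3LYP-D3(BJ)/def2-SVP. The forming bonds carry a bond order of 0.31 for N2-C9 at the transition state and a bond order of 0.45 for N4-C3. Inside the partners I read a bond order of 1.38 for N2-N8, a bond order of 1.40 for C9-C3 and a bond order of 2.05 for N4-N8. N2-C9 stands at 32% of its change in bond order, and N4-C3 stands at 46% of its change in bond order. The two forming bonds have made 39% of their change in bond order on average. The blind forecast that the transition state would be central does not hold: the transition state is early.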